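A: Here is the step: `FC(F)(F)c1ccc(cc1)-c1[c:6]([O-:9])c(/c1=N\CCC(C)(C)C)=O.[CH3:8][Br:4]>>C(C(C)(C)C)C/N=c1/c(-c2ccc(cc2)C(F)(F)F)[c:6](c1=O)[O:9][CH3:8].[Br-:4]`. O9 bears the formal negative charge and is bonded to C6. One ring neighbour of C6 carries a phenyl group with a trifluoromethyl group on it, and the other carries a carbonyl oxygen.

B: What does the ring look like, and what is on the other partner?

A: The ring has four members, and the remaining ring carbon is double-bonded to a nitrogen with a branched alkyl chain. In the bromomethane, C8 is a methyl carbon bonded to Br4.

B: Which bonds change as drawn?

A: O9-C8 forms and C8-Br4 breaks. What happens here is an SN2 attack on an alkyl halide by an enolate-type oxygen.

B: How high does the barrier lie, and which of its numbers do we mean?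

A: To fix terms, barriers start from the isolated molecules, in gas-phase electronic energy, if nothing else is said. Energies and structures stem from a neural network potential named OrbMol v2. The calculation gives the saddle point a barrier of 13.3 kcal/mol above the separated molecules, in electronic energy. The path was traced from one starting conformer.

B: And beyond the bare electronic energy?

A: Next comes a barrier of 25.2 kcal/mol above the separate molecules, in free energy (low modes treated after Grimme, at 298 K and 1 atm). Put as a shift, the barrier counted from the separate molecules goes up by 11.9 kcal/mol when free energy takes the place of electronic energy.

B: What is that treatment of the low modes?

A: The treatment after Grimme gives each vibration an entropy between that of a harmonic oscillator and that of a free rotor, and the softer the vibration, the closer to the rotor, while zero-point energy and enthalpy stay harmonic.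

B: From where else can the count begin?

A: From the minimum that the substrate and the bromomethane form. Counted that way, the same saddle point has a barrier of 21.4 kcal/mol above the complex of the two partners, in electronic energy. The electronic barrier is 8.1 kcal/mol higher from the two partners' complex than from the separated molecules.

B: And the free energy on that zero?

A: There the saddle point has a barrier of 22.8 kcal/mol above the complex of the two partners, in free energy. The potential imitates ωB97M-V/def2-TZVPD.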